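What do the drawn structures alone say? In `CC(C)[NH+:2]([O-:8])[CH:9](C)C` the nitrogen N2 carries a hydrogen, a formal positive charge, the oxygen O8 with its formal negative charge, and two isopropyl groups. C9 is the central carbon of one of these groups and bears two methyl groups and one hydrogen. In `CC(C)[NH:2][O:8][CH:9](C)C` the formal charges are gone, N2 keeps its hydrogen and the other isopropyl group, and O8 stands between N2 and C9. The bond between N2 and O8 is drawn on both sides of the arrow. Two bonds are left to change: C9-N2 breaks, and C9-O8 forms. The isopropyl group moves from nitrogen to the neighbouring oxygen.

That much is bookkeeping. How high is the saddle point for this shift, and how far does the answer depend on the level that is asked? Before any energy can be quoted, its meaning has to be fixed: unless something else is named, an energy here is an electronic energy at B3LYP-D3(BJ)/def2-SVP in the gas phase, and a barrier is counted from the minimum at the reactant end of the path. The saddle point and the minima on both sides of it were optimised at B3LYP-D3(BJ)/def2-SVP, and the other two levels are single points on those structures.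

What does the geometry's own level say of the climb? The calculation finds a barrier of 54.9 kcal/mol in electronic energy above the minimum at the reactant end of the path at B3LYP-D3(BJ)/def2-SVP in the gas phase. And where does the path end? Its two end points are separated by a reaction energy in electronic energy between the minima at the two ends of the path at B3LYP-D3(BJ)/def2-SVP in the gas phase that comes to -19.7 kcal/mol.

Now the same question to a second level. Here the step has a barrier of 59.1 kcal/mol in electronic energy above the minimum at the reactant end of the path at M06-2X/def2-TZVP//B3LYP-D3(BJ)/def2-SVP in the gas phase. As for the difference, set against B3LYP-D3(BJ)/def2-SVP, M06-2X/def2-TZVP//B3LYP-D3(BJ)/def2-SVP raises the barrier, counted from the minimum at the reactant end of the path, by 4.2 kcal/mol, both in electronic energy in the gas phase. For the two ends of the path this level yields a reaction energy in electronic energy between the minima at the two ends of the path at M06-2X/def2-TZVP//B3LYP-D3(BJ)/def2-SVP in the gas phase that comes to -17.1 kcal/mol.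

What of the third level? The single points there come to a barrier of 56.0 kcal/mol in electronic energy above the minimum at the reactant end of the path at ωB97M-V/def2-TZVP//B3LYP-D3(BJ)/def2-SVP in the gas phase, and between the end points they leave a reaction energy in electronic energy between the minima at the two ends of the path at ωB97M-V/def2-TZVP//B3LYP-D3(BJ)/def2-SVP in the gas phase that comes to -17.7 kcal/mol. How large is the difference this time? In the computed numbers, set against B3LYP-D3(BJ)/def2-SVP, ωB97M-V/def2-TZVP//B3LYP-D3(BJ)/def2-SVP raises the barrier, counted from the minimum at the reactant end of the path, by 1.1 kcal/mol, both in electronic energy in the gas phase.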